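Take the drawing: `O=C([C@H]1[C@@H]2[C@@](C[C@H]([C@@]3(COC(=O)C3)O)OC(=O)/C(=C/C)C)([C:3](=[CH2:8])C(=O)[C@@H]([C@]2(C(CC1)=C)C)O)C)[C@@H](C)CC.C[CH:1]C>>C[CH:1]([CH2:8][C:3]1[C@@](C[C@H]([C@@]2(O)CC(=O)OC2)OC(=O)/C(C)=C/C)(C)[C@H]2[C@H](C(=O)[C@H](CC)C)CCC([C@]2(C)[C@H](C1=O)O)=C)C`. In the substrate, C3 carries a carbonyl group on one side and a quaternary ring carbon bearing a methyl group on the other. C8 is a bare methylene, double-bonded to C3. The carbonyl carbon next to C3 is bonded in turn to a carbon with a hydroxyl group. In the isopropyl radical, C1 is the radical carbon, with two methyl groups on it. The substrate has a second methylene group on another ring, and the drawing leaves that one untouched.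

What happens here is an attack of a carbon radical on the unsubstituted end of an alkene that bears a carbonyl group.

One bond forms, C8-C1, and no bond breaks as drawn. C3-C8 becomes single, and the unpaired electron sits on C3 in the product, right beside the carbonyl carbon.

So what do I want to know? How close are the two carbons at the transition state, and how much has the double bond stretched there? The calculation places C8-C1 at 2.40 Å at the saddle, with C3-C8 of length 1.36 Å in the transition state. To judge that second figure, I set it beside a C3-C8 distance of 1.33 Å in the path's first minimum and C3-C8 at 1.50 Å at the product end of the path. For the new bond, the computed structure shows C8-C1 of length 1.54 Å at the product end of the path.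

Now the energies: how high is the climb, and where does the step finish? Both energies and geometries come from the neural network potential OrbMol v2. For the numbers below, the zero is the two partners' complex, in gas-phase free energy (low modes treated after Grimme, at 298 K and 1 atm). Adding the radical to C8 costs a 3.8 kcal/mol barrier. The step comes out with a reaction energy of -28.9 kcal/mol, between the two end minima. The barrier is counted from one conformer and arrangement of the partners, and a lower one may exist. The potential approximates ωB97M-V with def2-TZVPD.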